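`N/[C:4](=[NH+:7]/[CH3:10])[C@@H:6](O)[O-:3]>>[H]/[N:7]=[C:4](/N)[CH:6](O)[O:3][CH3:10]` is the first reaction, `CC12C[O:2][CH:5](C1)[CH2:1]2>>CC1([CH3:1])C[O+:2]=[C-:5]C1` the second. Which has the higher barrier, the methyl shift from nitrogen to oxygen in the open-chain amidinium alkoxide or the hydrogen shift with ring opening in the bicyclic ether, and is the gap between them equally wide in electronic energy and in free energy?

Notes on the first reaction, starting material `N/[C:4](=[NH+:7]/[CH3:10])[C@@H:6](O)[O-:3]`. It is an open chain, with no ring anywhere. C4 is the centre: it carries an unlabelled amino group, a double bond to N7 and a single bond to C6. N7 has one hydrogen and the methyl carbon C10 on it and is drawn with the plus charge. C6 holds one hydrogen, a hydroxyl group and the oxygen O3, which has no hydrogen and is drawn with the minus charge. Plus and minus sit in one molecule, with C4 and C6 between the two charged atoms. What changes: C10-N7 breaks and C10-O3 forms. The methyl group leaves the nitrogen and ends on the oxygen, and its three hydrogens stay on C10 throughout. The product is `[H]/[N:7]=[C:4](/N)[CH:6](O)[O:3][CH3:10]`. N7 keeps its hydrogen and its drawn double bond to C4 and is now neutral; O3 is a methoxy oxygen and is neutral too. New at the end is a methyl ether on C6, next to the hydroxyl group that was there from the start. Gone are both formal charges and the methyl group on nitrogen.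

Now the second reaction, starting material `CC12C[O:2][CH:5](C1)[CH2:1]2`. It is a saturated bicyclic ether: carbon, hydrogen, a single oxygen, no charges. There are two bridgeheads, an unlabelled quaternary carbon with a methyl group on it, and C5, which carries H5. Three bridges join them: a methylene plus O2, with the oxygen on the C5 side; an unlabelled methylene alone; and the methylene C1 alone. The two one-carbon bridges and the two bridgeheads make a four-membered ring; either one-carbon bridge with the two-atom bridge makes a five-membered ring. What changes: C5-C1 breaks, C5-H5 breaks, C1-H5 forms. C5-O2 rises to a double bond in the drawing. H5 moves from C5 to the neighbouring C1 while the link between these two carbons is cut. The product is `CC1([CH3:1])C[O+:2]=[C-:5]C1`. C1 with the former H5 on it is a methyl group, and the quaternary carbon now bears two methyl groups. The four-membered ring has been cut open, and one five-membered ring with the oxygen in it is left. C5 stays in the ring, has no hydrogen and only two neighbours, and is drawn with a minus charge next to a plus charge on O2.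

Alike: in each a group moves from one atom to another inside one molecule, and nothing is added or split off. Different: the travelling group is a methyl carbon in the chain and a lone hydrogen in the ether. The methyl goes between two heteroatoms separated by two carbons; the hydrogen goes between two carbons bonded directly. The charges run opposite ways in the drawings: the chain begins with a plus and a minus and ends with none, the ether begins with none and ends with a plus and a minus. The chain has hydrogens on carbon, nitrogen and oxygen; the ether has them on carbon alone. No ring is touched in the chain; a ring is opened in the ether.

Read off the lists of changing bonds, in the second reaction a hydrogen is among the atoms whose bonds form or break, in the first reaction none is; both start from one molecule and end as one. Each barrier is counted from the minimum at the reactant end of the path; all stand at ωB97M-V/def2-TZVP on geometries from B3LYP-D3(BJ)/def2-SVP in the gas phase. A frequency calculation at B3LYP-D3(BJ)/def2-SVP gives the zero-point and thermal terms; the temperature is 298.15 K. The barrier of the first reaction, kind by kind, in kcal/mol: 68.1 (electronic energy), 65.3 (with zero-point energy), 65.5 (enthalpy), 64.9 (free energy, harmonic, 1 atm), 65.0 (free energy, low modes after Grimme, 1 M). For the second reaction, in kcal/mol: 70.9 in electronic energy, 66.8 with zero-point energy, 66.9 as an enthalpy, 66.6 as a free energy (harmonic, 1 atm), 66.6 as a free energy (low modes after Grimme, 1 M). From 1 atm to 1 M neither free-energy barrier moves: in each reaction one species becomes one saddle point. Apart from the standard state, the last step moves the first reaction's barrier by about +0.2 and the second's by about 0.0 kcal/mol: the low modes' treatment after Grimme.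

For the methyl hop from nitrogen to oxygen, -2.8 kcal/mol is the first reaction's zero-point step; the 5,257 reactions from one molecule with no hydrogen among the atoms whose bonds form or break have a median of -1.9, with the first tenth at -3.3 and the last at -0.8 kcal/mol: it lies between the two tenths. In the bicyclic ether, where H5 goes from C5 to C1, -4.1 kcal/mol is the second reaction's zero-point step; the 830 reactions from one molecule, where a hydrogen goes from carbon to carbon, have a median of -3.7, with the first tenth at -5.2 and the last at -2.7 kcal/mol: it lies between the two tenths. Methyl shift next to hydrogen shift: adding zero-point energy moves the second reaction's barrier by -4.1 and the first reaction's by -2.8 kcal/mol: the second reaction's step is the lower by 1.3 kcal/mol. Counting bonds to hydrogen off the drawings gives eight in the amidinium alkoxide and ten in the bicyclic ether, and above 2,500 cm-1 the first reaction has eight modes in the reactant and eight at the saddle point, the second ten and nine; in both the first count equals the number of bonds to hydrogen atoms. Sorted into hydrogen stretches and everything else, of the two zero-point steps the modes above 2,500 cm-1 give +0.9 in the first reaction and -4.3 kcal/mol in the second, 5.2 kcal/mol apart, the lower in the second reaction; all other modes together give -3.7 in the first and +0.2 kcal/mol in the second. Placed among other pairs of the same make, the zero-point step is the lower where a hydrogen is among the atoms whose bonds form or break, as in 79 of 100 pairs of this kind. The modes above 2,500 cm-1 are the stretches of the bonds to hydrogen; in the second reaction the hydrogen whose bond breaks has no such stretch at the saddle point, and that stretch's zero-point energy comes off the barrier. Back to the methyl shift and the ring opening side by side: the second reaction's barrier is the higher in both: by 2.8 kcal/mol in electronic energy and by 1.6 kcal/mol in free energy (low modes after Grimme, 1 M), a gap narrower by 1.2 kcal/mol.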